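In the pyrone `O=c1o[cH:3][c:7](C(F)(F)F)[cH:1][cH:2]1`, the ring oxygen sits on C3 and the trifluoromethyl group on the neighbouring C7, while C2 is bonded to the ring carbonyl carbon. C3 and C2 each carry one hydrogen. The alkyne `Br[C:4]#[CH:9]` bears bromine on C4 and hydrogen on C9, and the product as drawn is `O=C1O[C@@H:3]2[C:7](C(F)(F)F)=[CH:1][C@H:2]1[CH:9]=[C:4]2Br`. The step drawn here, read from left to right, is a Diels-Alder reaction of a 2-pyrone with an alkyne. Two bonds form: C2-C9 joins the hydrogen-bearing alkyne carbon to the carbon beside the carbonyl group, and C3-C4 joins the bromine-bearing alkyne carbon to the carbon beside the ring oxygen. Within the pyrone ring, C1-C7 rises to a double bond, C2-C1 drops to a single bond, and C7-C3 drops to a single bond. The C9-C4 triple bond becomes a double bond. C3 and C2 are drawn as stereocentres in the product, and three two-atom bridges link them: the ring oxygen with the carbonyl carbon, C7 with C1, and C4 with C9. One level serves throughout, B3LYP-D3(BJ)/def2-SVP, and the energies are electronic; a barrier is counted from the separated molecules; the structures are the gas-phase ones throughout, and a solvent model is laid on them in single-point calculations. From the gas phase to a conductor-like polarizable continuum model of toluene this step's barrier goes from 18.3 kcal/mol to 18.8 kcal/mol: the change of medium shifts the barrier by +0.5 kcal/mol. Taking the 389 counted steps of the class together, a median shift of +0.7 kcal/mol is found, and a span of +0.3 kcal/mol to +1.2 kcal/mol for eight of ten; this step belongs to those counted and lies within that span. Where a further step of this class comes in, add 0.7 kcal/mol to the value in the gas phase, and the result estimates that step's barrier in the conductor-like model of toluene, in most cases within 0.5 kcal/mol, the span's greatest distance from the median; the margin tells how well the one medium's barrier can stand in for the other's, nothing on the continuum model's accuracy; with 0.5 kcal/mol of margin on 0.7 kcal/mol, eight cases of ten share the sign of the shift, while its size runs from +0.3 kcal/mol to +1.2 kcal/mol. With this step's own numbers the rule reads 18.3 kcal/mol plus 0.7 kcal/mol, or 19.0 kcal/mol; the calculation in the conductor-like model of toluene gives 18.8 kcal/mol, and that leaves 0.2 kcal/mol, inside the margin; the barrier in the gas phase, left as it is, lies 0.5 kcal/mol from the value computed in the conductor-like model of toluene.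

How often such an estimate holds was counted on some computed cases of the class; for further cases it may hold less often.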